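`N#Cc1ccc([N:3]=[N+:5]=[N-:2])cc1.C[CH:7]=[CH2:6]`

Student: How much does the barrier of this step depend on the level of theory?

Tutor: Let us begin with the structures, before any number. An aryl ring sits on N3, one end of the three-nitrogen chain, and that ring carries a cyano group at the position opposite N3. N5 stands in the middle of the chain, with a formal positive charge, and N2 stands at its free end, with a formal negative charge. In the partner, C7 bears a methyl group and C6 is a methylene end. Here is the reaction as drawn: `N#Cc1ccc([N:3]=[N+:5]=[N-:2])cc1.C[CH:7]=[CH2:6]>>C[C@H:7]1[N:2]=[N:5][N:3](c2ccc(C#N)cc2)[CH2:6]1`. As drawn, from left to right, this step is a 1,3-dipolar cycloaddition of an azide to an alkene.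

Reading across the arrow, two bonds form: N3-C6 and N2-C7. C6-C7 drops to a single bond, and so does N3-N5. The product holds a ring of five atoms, C7, N2, N5, N3 and C6, with the aryl group on N3 and the methyl group on C7. At the saddle point the reacting atoms form a ring of five atoms.

The saddle point and the minima on both sides were optimised at B3LYP-D3(BJ)/def2-SVP, and each further level here is a single point on those structures. So two questions are open. How high is the barrier at the level of the optimisation, and what is the energy between the two sides? How far do these numbers differ at the other levels?

Unless something else is named, barriers are counted from the separated molecules and given in electronic energy, in the gas phase, at B3LYP-D3(BJ)/def2-SVP. For this step the calculation finds a barrier that comes to 13.1 kcal/mol in electronic energy above the separated molecules at B3LYP-D3(BJ)/def2-SVP in the gas phase. Beside it stands a reaction energy of -30.4 kcal/mol in electronic energy between the separate, relaxed molecules of the two sides at B3LYP-D3(BJ)/def2-SVP in the gas phase.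

Now take the other levels one at a time, beginning with the level that keeps the basis set and leaves the dispersion term out. That level gives a barrier that comes to 18.9 kcal/mol in electronic energy above the separated molecules at B3LYP/def2-SVP//B3LYP-D3(BJ)/def2-SVP in the gas phase. Its companion is a reaction energy of -24.6 kcal/mol in electronic energy between the separate, relaxed molecules of the two sides at B3LYP/def2-SVP//B3LYP-D3(BJ)/def2-SVP in the gas phase. From B3LYP-D3(BJ)/def2-SVP to B3LYP/def2-SVP//B3LYP-D3(BJ)/def2-SVP the barrier, counted from the separated molecules, rises by 5.8 kcal/mol; both barriers are in electronic energy in the gas phase.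

Next the dispersion term returns and the basis set changes. One such level brings a barrier that comes to 11.3 kcal/mol in electronic energy above the separated molecules at B3LYP-D3(BJ)/6-31G(d)//B3LYP-D3(BJ)/def2-SVP in the gas phase. With it comes a reaction energy of -32.4 kcal/mol in electronic energy between the separate, relaxed molecules of the two sides at B3LYP-D3(BJ)/6-31G(d)//B3LYP-D3(BJ)/def2-SVP in the gas phase. From B3LYP-D3(BJ)/def2-SVP to B3LYP-D3(BJ)/6-31G(d)//B3LYP-D3(BJ)/def2-SVP the barrier, counted from the separated molecules, falls by 1.8 kcal/mol; both barriers are in electronic energy in the gas phase.

A further basis set yields a barrier that comes to 16.5 kcal/mol in electronic energy above the separated molecules at B3LYP-D3(BJ)/def2-TZVP//B3LYP-D3(BJ)/def2-SVP in the gas phase. The two sides are then separated by a reaction energy of -24.2 kcal/mol in electronic energy between the separate, relaxed molecules of the two sides at B3LYP-D3(BJ)/def2-TZVP//B3LYP-D3(BJ)/def2-SVP in the gas phase. From B3LYP-D3(BJ)/def2-SVP to B3LYP-D3(BJ)/def2-TZVP//B3LYP-D3(BJ)/def2-SVP the barrier, counted from the separated molecules, rises by 3.4 kcal/mol; both barriers are in electronic energy in the gas phase.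

The final level has another functional and another basis set. Here the calculation arrives at a barrier that comes to 18.7 kcal/mol in electronic energy above the separated molecules at M06-2X/6-311+G(d,p)//B3LYP-D3(BJ)/def2-SVP in the gas phase. Next to it stands a reaction energy of -33.6 kcal/mol in electronic energy between the separate, relaxed molecules of the two sides at M06-2X/6-311+G(d,p)//B3LYP-D3(BJ)/def2-SVP in the gas phase. From B3LYP-D3(BJ)/def2-SVP to M06-2X/6-311+G(d,p)//B3LYP-D3(BJ)/def2-SVP the barrier, counted from the separated molecules, rises by 5.6 kcal/mol; both barriers are in electronic energy in the gas phase.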